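What sits where, as drawn? The carbamoyl member runs `CS(=O)(=O)[N:9]=[N+:4]=[N-:8].NC(=O)[CH:3]=[CH2:7]>>CS(=O)(=O)[N:9]1[N:4]=[N:8][C@@H:3](C(N)=O)[CH2:7]1`, and the methyl member runs `CS(=O)(=O)[N:9]=[N+:4]=[N-:8].C[CH:3]=[CH2:7]>>CS(=O)(=O)[N:9]1[N:4]=[N:8][C@H:3](C)[CH2:7]1`. The azide is the same in both: a methanesulfonyl group stands on N9, and N4 and N8 continue the chain. In the alkene, C7 is a methylene end and C3 carries the group that varies, carbamoyl in the one member and methyl in the other. Two bonds form, N9-C7 and N8-C3, and a ring of five atoms closes. The varied group sits on C3, an atom that gains a bond, and C7, which gains the other bond, is the neighbour of C3.

Two things are open. How much does this one swap do to the barrier? And what happens to each of the new bonds?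

Before any barrier is quoted, a convention: energies are given in electronic energy at ωB97M-V/def2-TZVP//B3LYP-D3(BJ)/def2-SVP in the gas phase and a barrier is counted from the separated molecules, unless something else is named. In the calculation, going from the methyl member to the carbamoyl member lowers the barrier in electronic energy above the separated molecules at ωB97M-V/def2-TZVP//B3LYP-D3(BJ)/def2-SVP in the gas phase by 4.8 kcal/mol, from 19.4 kcal/mol to 14.6 kcal/mol. A check comes from a second set of energies: the barrier in electronic energy above the separated molecules at B3LYP-D3(BJ)/def2-SVP in the gas phase for the carbamoyl member, 6.9 kcal/mol, is lower than that for the methyl member, 12.7 kcal/mol.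

Now the atoms at the saddle point. For all that comes, the charges are IAO charges and the bond orders are of Wiberg's kind, in the IAO basis, at B3LYP-D3(BJ)/def2-SVP. On position along the path, the transition state is early in both members.

The varied group stands on C3. What becomes of N8-C3? In the optimised structures, N8-C3 at the transition state of the carbamoyl member, 2.25 Å, is longer than that bond at the transition state of the methyl member, 2.15 Å. And the bond at the methylene end, N9-C7? Here N9-C7 at the transition state of the carbamoyl member, 2.05 Å, is shorter than that bond at the transition state of the methyl member, 2.18 Å. How do the two new bonds compare inside each member? Within the pair, N9-C7 at the transition state of the methyl member, 2.18 Å, and N8-C3, 2.15 Å, are about the same, whereas N9-C7 at the transition state of the carbamoyl member, 2.05 Å, is shorter than N8-C3, 2.25 Å.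

Where does each step end? The calculation has it that the reaction energy in electronic energy between the separate, relaxed molecules of the two sides at ωB97M-V/def2-TZVP//B3LYP-D3(BJ)/def2-SVP in the gas phase for the carbamoyl member, -30.0 kcal/mol, is higher than that for the methyl member, -31.4 kcal/mol.

Charges remain, atom by atom. On C3, the carrier of the group, the charge on C3 at the transition state of the methyl member, -0.11 e, is more positive than that at the transition state of the carbamoyl member, -0.22 e. At C7, the charge on C7 at the transition state of the methyl member, -0.24 e, is more negative than that at the transition state of the carbamoyl member, -0.20 e. For N8, the atom bonding to C3, the charge on N8 at the transition state of the methyl member, -0.11 e, and that at the transition state of the carbamoyl member, -0.13 e, are about the same. On N9, the atom bonding to C7, the charge on N9 at the transition state of the methyl member, -0.46 e, is more negative than that at the transition state of the carbamoyl member, -0.41 e.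

Does the charge on N9 go along with the barrier here?

In this pair the lower barrier in electronic energy above the separated molecules at ωB97M-V/def2-TZVP//B3LYP-D3(BJ)/def2-SVP in the gas phase goes with the less negative charge on N9 at the transition state.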